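`Cl/[CH:8]=[CH:4]\[CH:2]=[CH2:5].O=C1OC[CH:6]=[CH:9]1`

Notes on the pair. Both dienes carry their group on C8, a diene end: chlorine in the chloro member `[CH2:5]=[CH:2]/[CH:4]=[CH:8]\Cl`, a methoxy group in the methoxy member `[CH2:5]=[CH:2]/[CH:4]=[CH:8]\OC`. The partner in both is the lactone `O=C1[CH:9]=[CH:6]CO1`, with C9 next to the carbonyl carbon and C6 next to the ring methylene. C8-C6 forms at the substituted end and C5-C9 forms at the other diene end. The transition state is endo in both members. So the changed group sits directly on an atom that gains a bond.

The forecaster reasoned that the methoxy oxygen would push electron density into the diene through its lone pair. That push should narrow the gap to the empty orbital of the lactone's activated alkene. Chlorine was thought to give at best a small net activation. The forecaster judged that a donor at C8 would help less with C8 bonding to C6, the lactone carbon remote from the carbonyl. It also thought the methoxy group would suffer somewhat more than chlorine in the tightened transition state. The forecaster concluded that the electronic gain should outweigh these penalties. It expected the methoxy member to have the lower barrier, and it put a size on the gap.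

The level is ωB97M-V/def2-TZVP//B3LYP-D3(BJ)/def2-SVP in the gas phase and the energies are given in electronic energy, unless something else is named; a barrier is counted from the separated molecules. The blind forecast that the methoxy member would have the lower barrier holds: the barrier in electronic energy above the separated molecules at ωB97M-V/def2-TZVP//B3LYP-D3(BJ)/def2-SVP in the gas phase for the methoxy member, 23.4 kcal/mol, is lower than that for the chloro member, 24.9 kcal/mol. In the calculation, the barrier in electronic energy above the separated molecules at ωB97M-V/def2-TZVP//B3LYP-D3(BJ)/def2-SVP in the gas phase of the chloro member lies 1.5 kcal/mol above that of the methoxy member. On the size of that gap, the blind forecast of 2.5 kcal/mol for the gap by which the methoxy member would lie below the other, both barriers taken in electronic energy above the separated molecules at ωB97M-V/def2-TZVP//B3LYP-D3(BJ)/def2-SVP in the gas phase, came out 1.0 kcal/mol too large, which counts as a hit. Next to these, the barrier in electronic energy above the separated molecules at B3LYP-D3(BJ)/def2-SVP in the gas phase for the methoxy member, 16.6 kcal/mol, is lower than that for the chloro member, 17.7 kcal/mol.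

Now the transition states. Start at the atom that carries the change, with C8-C6. The methoxy member's optimised structure has 2.26 Å for C5-C9 and 2.19 Å for C8-C6 at the transition state of the methoxy member, and the chloro member's has 2.33 Å for C5-C9 and 2.18 Å for C8-C6 at the transition state of the chloro member. Bond orders are Wiberg bond orders in the IAO basis, at B3LYP-D3(BJ)/def2-SVP. Side by side, the two members are about the same in the C8-C6 distance, the share of its change in bond order that C5-C9 has made and the share of its change in bond order that C8-C6 has made, all at the transition state. The transition state is early in both members. At the end of the step, the reaction energy in electronic energy between the separate, relaxed molecules of the two sides at ωB97M-V/def2-TZVP//B3LYP-D3(BJ)/def2-SVP in the gas phase for the methoxy member, -41.5 kcal/mol, is higher than that for the chloro member, -44.2 kcal/mol.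

The other new bond is C5-C9. Across the pair, C5-C9 at the transition state of the chloro member, 2.33 Å, is longer than that bond at the transition state of the methoxy member, 2.26 Å. Does the C5-C9 distance at the transition state go along with the barrier in this pair?

In this pair the lower barrier in electronic energy above the separated molecules at ωB97M-V/def2-TZVP//B3LYP-D3(BJ)/def2-SVP in the gas phase goes with the shorter C5-C9 distance at the transition state.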